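`O=[C:9]=[CH:7]/[CH:1]=[CH:3]\[CH:2]=[CH:8]\c1ccoc1`

At one end of the open chain stands the ketene carbon C9, which bears the oxygen and is double-bonded to C7; at the other end stands C8, which carries one hydrogen and a furan ring, attached through a ring carbon that is not adjacent to the ring oxygen. The reaction as drawn is `O=[C:9]=[CH:7]/[CH:1]=[CH:3]\[CH:2]=[CH:8]\c1ccoc1>>O=[C:9]1[CH:7]=[CH:1][CH:3]=[CH:2][C@H:8]1c1ccoc1`. The step drawn here, read from left to right, is a six-electron ring closure of a dienylketene to a cyclohexa-2,4-dienone. C7, C1, C3 and C2 each carry one hydrogen and no other substituent, so the chain between the two ends is unbranched. In the reactant, C9 is double-bonded to C7 and to the oxygen, C1 to C3, and C2 to C8, while single bonds join C7 to C1 and C3 to C2. The double bond between C1 and C3 is drawn cis, with C7 and C2 on the same side. The double bond between C2 and C8 is drawn trans, with C3 and the furan ring on opposite sides. None of the bonds of the furan ring stands among those that change. C9-C8 forms between the two chain ends. C7-C1 rises to a double bond, and C3-C2 rises to a double bond. C9-C7 drops to a single bond, C1-C3 drops to a single bond, and C2-C8 drops to a single bond. No hydrogen changes its place. The product `O=[C:9]1[CH:7]=[CH:1][CH:3]=[CH:2][C@H:8]1c1ccoc1` has a new six-membered carbocycle: C9 is now a ring carbonyl carbon, and C8 is a saturated ring carbon and a stereocentre, bearing its hydrogen and the furan ring. Electronic energies in the gas phase, barriers from the reactant at its lowest located minimum; both levels on geometries from B3LYP-D3(BJ)/def2-SVP. At B3LYP-D3(BJ)/def2-SVP this step's barrier is 11.1 kcal/mol, at ωB97M-V/def2-TZVP 13.8 kcal/mol: a move by +2.7 kcal/mol. Of its class 66 steps are computed alike: for them that move has a median of +2.7 kcal/mol, and eight of ten lie between +2.2 kcal/mol and +3.2 kcal/mol: this step lies inside that span. For a next step of this class computed alike: add the class's median to the barrier at B3LYP-D3(BJ)/def2-SVP and allow for 0.5 kcal/mol: in eight of ten or more of these steps the sum lay that near the barrier at ωB97M-V/def2-TZVP. For this step the sum is 13.8 kcal/mol and the barrier at ωB97M-V/def2-TZVP 13.8 kcal/mol: 0.0 kcal/mol apart, within the allowance; taken as it is, the barrier at B3LYP-D3(BJ)/def2-SVP misses that at ωB97M-V/def2-TZVP by 2.7 kcal/mol; this step is one of the 66 steps counted.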